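In this case the two paths have their whole bond-making account in common. Both lead from `C=C(OC)OCC(=C)C1CC1` to `C=C(CCC(=O)OC)C1CC1`, and the labelled reaction `CO[C:8](=[CH2:7])[O:9][CH2:5][C:1](C1CC1)=[CH2:4]>>CO[C:8]([CH2:7][CH2:4][C:1](C1CC1)=[CH2:5])=[O:9]` describes either one. In the reactant, C8 carries the methoxy group and is double-bonded to the methylene carbon C7. O9 joins C8 to C5, C5 is bonded to C1, and C1 carries the cyclopropyl group and is double-bonded to the methylene carbon C4.

Reading across to the product, C7-C4 forms and O9-C5 breaks. In the same step, C8-O9 rises to a double bond and C5-C1 rises to a double bond, while C7-C8 drops to a single bond and C1-C4 drops to a single bond. In `[CH2:5]=[C:1]([CH2:4][CH2:7][C:8](=[O:9])OC)C1CC1`, C8 is the carbonyl carbon of the ester group and O9 is its carbonyl oxygen. C7 and C4 form a two-carbon chain between C8 and C1, and C5 is a methylene end on C1, which still bears the cyclopropyl group.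

The drawn structures name no difference between the paths. The fork lies in the shape of the transition state, where the reacting atoms C7, C8, O9, C5, C1 and C4 form a ring of six atoms: a chair on one path, a boat on the other.

Three questions are open. How high does each transition state stand above the reactant? At each one, how far have the forming and the breaking bond come? And what, in charge and in the balance of the bond changes, separates the chair from the boat?

The account of the bonds needs a convention: charges are IAO charges and bond orders are Wiberg bond orders in the IAO basis, at B3LYP-D3(BJ)/def2-SVP. As for position along the path, the transition state is early in both paths. Taking the chair path and its two bonds, the calculation finds that at the chair transition state, O9-C5 is further along than C7-C4. The boat path poses that question again for its own two bonds, and O9-C5 is further along than C7-C4 at the boat transition state.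

With the bonds placed, the energies can be stated, and barriers are counted from the reactant at its lowest located minimum; unless something else is named they are given in electronic energy, in the gas phase, at ωB97M-V/def2-TZVP//B3LYP-D3(BJ)/def2-SVP. For the two transition states, going from the chair path to the boat path raises the barrier in electronic energy above the reactant at its lowest located minimum at ωB97M-V/def2-TZVP//B3LYP-D3(BJ)/def2-SVP in the gas phase by 3.0 kcal/mol, from 25.0 kcal/mol to 28.0 kcal/mol. On these two barriers, the chair path is favoured over the boat path, of the paths computed.

How do the reaction energies of the two paths compare? The reaction energy in electronic energy between the separate, relaxed molecules of the two sides at ωB97M-V/def2-TZVP//B3LYP-D3(BJ)/def2-SVP in the gas phase on the chair path, -37.0 kcal/mol, and that on the boat path, -36.2 kcal/mol, are about the same.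

A comparison of the two transition states begins with the bonds and with three of the reacting atoms: the two paths are about the same in the mean share of their change in bond order that the two forming and breaking bonds have made, the charge on O9, the charge on C5 and the charge on C4, all at the transition state. C7 remains, the methylene carbon that ends up bonded to C4. What charge does it carry on each path? In the calculation, the charge on C7 at the chair transition state, -0.36 e, is more positive than that at the boat transition state, -0.39 e. And how evenly do the bond changes proceed at the two saddle points? The synchronicity at the chair transition state, 0.71, is larger than that at the boat transition state, 0.65.

A second pair of barriers comes from the method that produced the geometries: the barrier in electronic energy above the reactant at its lowest located minimum at B3LYP-D3(BJ)/def2-SVP in the gas phase on the chair path, 20.0 kcal/mol, is lower than that on the boat path, 22.2 kcal/mol.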